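Here are the bonds you have to make in `CC[C:9]#[N+:6][S-:1].C1CC[C:7](=[O:8])C1>>CC[C:9]1=[N:6][S:1][O:8][C:7]12CCCC2`: C9-C7 and S1-O8. Does anything have to break outright? Reading the drawing, no. Two bonds do change, though: C9-N6 is drawn triple on the left and double on the right, and C7-O8 drops to a single bond.

The step drawn here, read from left to right, is a 1,3-dipolar cycloaddition of a nitrile sulfide to a carbonyl group. This way round is one of two ways in which these two partners could add; calculation alone does not settle which way such partners take in an experiment.

Who brings what? Partner A is `CC[C:9]#[N+:6][S-:1]`, which bears S1, N6 and C9, and partner B is `[O:8]=[C:7]1CCCC1`, which bears C7 and O8. In partner A the three atoms form a chain, with a formal plus on N6, a formal minus on S1 and an ethyl group on C9. Partner B is a five-membered ring with a carbonyl group in it. C7 is the carbon of that group, and it carries two ring methylene groups. Once C9-C7 and S1-O8 have formed, C7 belongs to two rings, and the product is a spiro compound. The new ring holds C9, N6, S1, O8 and C7.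

So the questions for you are these. How long are the new bonds at the saddle point? How far has each come? And which partner gives electrons to which?

Start with the saddle point itself, which has a single imaginary frequency of 445i cm-1. The optimised structure shows lengths of 1.99 Å for C9-C7 and 2.43 Å for S1-O8 at the transition state. For scale, the finished ring has a C9-C7 distance of 1.53 Å at the product end of the path and an S1-O8 distance of 1.72 Å.

Now for progress. In what follows, by bond order is meant the Wiberg bond order in the IAO basis, by charge the IAO charge, at B3LYP-D3(BJ)/def2-SVP. C9-C7 stands at 45% of its change in bond order at the transition state, and S1-O8 stands at 33% of its change in bond order. What about the two old multiple bonds? The saddle point carries C9-N6 with a bond order of 2.03 and C7-O8 with a bond order of 1.51. This is an early transition state. Is there an intermediate to look for along the way? In the calculation, the path runs in one stage.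

Next, the flow of electrons. Look at the frontier orbitals: the gap from the HOMO of partner B to the LUMO of partner A at B3LYP-D3(BJ)/def2-SVP, 6.3 eV, is larger than the gap from the HOMO of partner A to the LUMO of partner B at B3LYP-D3(BJ)/def2-SVP, 5.1 eV. Then look at the atoms of the new oxygen-sulfur link. S1 starts with -0.13 e on S1 at the reactant end of the path and reaches 0.23 e on S1 at the transition state. On the carbonyl carbon, the calculation has 0.39 e on C7 at the reactant end of the path and then 0.26 e on C7 at the transition state.

How high is the climb? Before you answer that, a word on the convention: unless something else is named, an energy here is an electronic energy at ωB97M-V/def2-TZVP on geometries from B3LYP-D3(BJ)/def2-SVP in the gas phase and a barrier is counted from the separated molecules. The calculation gives a 24.8 kcal/mol barrier above the separated molecules, in electronic energy at ωB97M-V/def2-TZVP//B3LYP-D3(BJ)/def2-SVP in the gas phase.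

And where does the step end? It closes with a reaction energy that comes to -21.7 kcal/mol between the separate, relaxed molecules of the two sides, in electronic energy at ωB97M-V/def2-TZVP//B3LYP-D3(BJ)/def2-SVP in the gas phase.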